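`N#C[C:8]#[N+:5][O-:4].CC(=O)O[CH:6]=[C:9](C)C`

The ring in which the bonds change takes in five atoms, O4, N5, C8, C9 and C6: `N#C[C:8]#[N+:5][O-:4].CC(=O)O[CH:6]=[C:9](C)C>>CC(=O)O[C@H:6]1[O:4][N:5]=[C:8](C#N)[C:9]1(C)C`.

As drawn, from left to right, this step is a 1,3-dipolar cycloaddition of a nitrile oxide to an alkene.

What are the two molecules on the left? The first, `N#C[C:8]#[N+:5][O-:4]`, is a chain of C8, N5 and O4 with a triple bond C8-N5, a formal positive charge on N5 and a formal negative charge on O4. The second, `CC(=O)O[CH:6]=[C:9](C)C`, is an enol ester whose carbon-carbon double bond is C9-C6.

What stands on the right? One molecule, `CC(=O)O[C@H:6]1[O:4][N:5]=[C:8](C#N)[C:9]1(C)C`, with a five-membered ring of one oxygen, one nitrogen and three carbon atoms, and with formal charges on none of its atoms. C6 is a stereocentre there, drawn as one of its two mirror forms.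

Which bonds are new? Two of them: C8-C9 forms, and O4-C6 forms.

What becomes of the multiple bonds? C8-N5, triple on the left, is drawn double on the right. C9-C6 drops to a single bond.

What sits at the reacting atoms? C8 carries the cyano group. C6 carries the oxygen of the acetate group and one hydrogen, and C9 carries two methyl groups. With O4-C6 in place, C6 bears two oxygen atoms.

In this class two molecules become one; the geometries, the harmonic frequencies and the energies all come from one level, B3LYP-D3(BJ)/def2-SVP in the gas phase; a reaction energy here is the product side's energy less the reactant side's, taken between the separate, relaxed molecules of the two sides. This step's reaction energy is -44.2 kcal/mol in electronic energy and -40.9 kcal/mol with zero-point energy: a correction of +3.3 kcal/mol. Every vibration keeps some energy even at absolute zero, its zero-point energy; one molecule made from two has more vibrations than the two had together. Whatever the class, over 22,029 computed steps in which two molecules become one, the largest with 28 non-hydrogen atoms, the corrections centre on a median of +4.5 kcal/mol, with four in five between +3.4 kcal/mol and +5.6 kcal/mol; where no class is known, add 4.5 kcal/mol to the electronic reaction energy and keep a margin of 1.1 kcal/mol. That count is mostly of cycloadditions, though, and a whole class of any kind can lie outside its margin. In this class by itself 1,539 steps are counted: a median correction of +3.8 kcal/mol, with four in five from +3.0 kcal/mol to +4.6 kcal/mol; this step lies inside that range. For a further step of the class: add 3.8 kcal/mol to its electronic reaction energy to obtain the one with zero-point energy; margin 0.8 kcal/mol, as far as that range reaches from the median; the two margins come from how far the corrections scatter; the error of the level itself is in neither. The coarser rule, worked on this step, gives -39.7 kcal/mol where the calculation has -40.9 kcal/mol: 1.2 kcal/mol apart, outside the coarser rule's margin of 1.1 kcal/mol. The class's rule yields -44.2 kcal/mol plus 3.8 kcal/mol, that is -40.4 kcal/mol, and leaves 0.5 kcal/mol to the computed -40.9 kcal/mol: inside the class's margin of 0.8 kcal/mol; here the class's rule comes nearer. On the same geometries the more reliable ωB97M-V/def2-TZVP gives this step an electronic reaction energy of -56.1 kcal/mol.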